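Two bonds have to be made and none broken in `CC(=O)[CH:1]=[N+:3]=[N-:8].c1coc(C[C:7]#[CH:2])n1>>CC(=O)[C@H:1]1[N:3]=[N:8][CH:2]=[C:7]1Cc1ncco1`: C1-C7 forms between the carbon end of the diazo group and the substituted carbon of the alkyne, and N8-C2 forms between the end nitrogen and the terminal carbon of the alkyne. The diazo compound is a small ketone. C1 carries one hydrogen and an acetyl group, and it is joined to N3, which bears the formal positive charge and is joined in turn to N8, which bears the formal negative charge. The other molecule is a terminal alkyne. C2 carries a hydrogen, and C7 carries a methylene group that leads to an oxazole ring, attached at the ring carbon between its oxygen and its nitrogen. In the same step, C1-N3 drops to a single bond and C7-C2 goes from a triple bond to a double bond. The product has a new ring of five atoms, in which C1 bears the hydrogen and the acetyl group, C7 the methylene group and C2 its hydrogen, with a double bond between N3 and N8.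

We have computed 44 reactions of this reaction's class ourselves and counted them into a card (the numbers of one class's reactions, counted together); as drawn, each of them is a 1,3-dipolar cycloaddition of a diazo compound to an alkyne; they all pair a diazo compound with a terminal alkyne; the card takes, of each reaction, the path that bonds the substituted carbon of the alkyne to the carbon end of the dipole. Electronic energies throughout, at ωB97M-V/def2-TZVP//B3LYP-D3(BJ)/def2-SVP in the gas phase; barriers are measured from the separated molecules. The card's barriers: median 15.3 kcal/mol; eight in ten from 12.3 kcal/mol to 18.8 kcal/mol. On its own members, one left out at a time, the card's estimate errs by 2.6 kcal/mol on the mean and stays within two kcal/mol for 55% of them. The estimate for this reaction is 15.0 kcal/mol: the median of the members beside it. Calculated, this reaction's barrier is 16.9 kcal/mol. Held against the range that eight in ten of the card's barriers fill, this barrier lies inside it. The estimate missed by 1.9 kcal/mol, too low; that is smaller than the card's mean error of 2.6 kcal/mol. At the saddle point, the card has C1-C7 between 2.24 Å and 2.34 Å in eight of ten reactions and estimates 2.27 Å; calculated: 2.24 Å; the card has N8-C2 between 2.12 Å and 2.33 Å in eight of ten reactions and estimates 2.30 Å; calculated: 2.21 Å.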